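What does this step do to its atoms, and what margin do I keep on a further step of its kind?

Start with the groups on the reacting atoms in the drawing: `COC(=O)[N-:2][N+:6](C)=[CH2:9].C[C:7]#[C:5]CO>>COC(=O)[N:2]1[N:6](C)[CH2:9][C:5](CO)=[C:7]1C`. The step drawn here, read from left to right, is a 1,3-dipolar cycloaddition of an azomethine imine to an alkyne.

Take the azomethine imine `[CH2:9]=[N+:6](C)[N-:2]C(=O)OC` atom by atom. N2 carries the negative charge and a methoxycarbonyl group. N6 carries the positive charge and a methyl group, and a double bond joins it to C9, a methylene end. In the alkyne `C[C:7]#[C:5]CO`, a triple bond joins C5 and C7; C7 bears a methyl group and C5 bears a hydroxymethyl group.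

Now the other side of the arrow. The product `COC(=O)[N:2]1[C:7](C)=[C:5](CO)[CH2:9][N:6]1C` holds a ring of five atoms. C9-C5 forms, which puts the methylene end on the carbon with the hydroxymethyl group. N2-C7 forms, which puts the nitrogen with the methoxycarbonyl group on the carbon with the methyl group. C9-N6 drops to a single bond, and C5-C7 drops to a double bond. Both formal charges are gone from N2 and N6. Neither molecule gives up an atom.

One set of geometries, optimised at B3LYP-D3(BJ)/def2-SVP, serves both levels; a reaction energy is the difference between the separate, relaxed molecules of the two sides; all energies are electronic energies in the gas phase. The reaction energy of this step is -62.9 kcal/mol at M06-2X/def2-TZVP, -67.0 kcal/mol at ωB97M-V/def2-TZVP, a shift of -4.1 kcal/mol. Over 137 counted steps of this class, the median shift is -3.2 kcal/mol and eight of ten fall between -4.0 kcal/mol and -2.5 kcal/mol; this step is among those counted and lies under that span. As to a further step of the class, the estimate of the reaction energy at ωB97M-V/def2-TZVP is the value at M06-2X/def2-TZVP less 3.2 kcal/mol; the margin is 0.8 kcal/mol, that span's farthest reach from its median; it is the shift's spread that the margin measures: how near either level comes to the true value is another matter. On this step: -62.9 kcal/mol less 3.2 kcal/mol gives -66.1 kcal/mol; the calculation at ωB97M-V/def2-TZVP has -67.0 kcal/mol, a gap of 0.9 kcal/mol, outside the margin.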